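Question: for the addition of `C[CH:8]=[N+:4]=[N-:3]` to `C[C:2]1=[CH:9]C(=O)OC1=O`, what does "the barrier" mean, and which numbers may be quoted for it?

The reacting atoms C8, N4, N3, C9 and C2 form a ring of five atoms at the transition state. Three of them, C8, N4 and N3, come from `C[CH:8]=[N+:4]=[N-:3]`. The other two, C2 and C9, are the ends of the ring double bond in `C[C:2]1=[CH:9]C(=O)OC1=O`; C2 carries a methyl group and C9 a hydrogen. C8-C2 forms and N3-C9 forms, which closes a new ring onto the anhydride ring in `C[C@@H:8]1[N:4]=[N:3][C@H:9]2C(=O)OC(=O)[C@@:2]12C`. C8-N4 drops to a single bond, and C2-C9 drops to a single bond. All of this happens in the same step, through one saddle point.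

How high does that saddle point lie, and above what? An energy needs a convention, and here barriers are counted from the separated molecules; unless something else is named they are given in electronic energy, in the gas phase, at ωB97M-V/def2-TZVP//B3LYP-D3(BJ)/def2-SVP. With the two molecules taken apart as the zero, the calculation finds an 8.5 kcal/mol barrier in electronic energy above the separated molecules at ωB97M-V/def2-TZVP//B3LYP-D3(BJ)/def2-SVP in the gas phase.

What if the count starts from the complex that the two partners form on meeting? The same saddle point then stands for a 14.3 kcal/mol barrier in electronic energy above the complex of the two partners at ωB97M-V/def2-TZVP//B3LYP-D3(BJ)/def2-SVP in the gas phase. How far apart do the two zeros lie at the geometry's own level? There, counted from the complex of the two partners the barrier in electronic energy at B3LYP-D3(BJ)/def2-SVP in the gas phase is 8.3 kcal/mol higher than counted from the separated molecules. Keep basis-set superposition in mind: with a double-zeta basis, partners that sit close use each other's basis functions, so the complex and the saddle point both come out a few kcal/mol too low relative to the separated molecules.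

What do other levels give for the same geometries? Side by side, on the geometries optimised at B3LYP-D3(BJ)/def2-SVP, the saddle point's and those of the minima on both sides, the barrier in electronic energy above the separated molecules in the gas phase comes to 5.0 kcal/mol at B3LYP-D3(BJ)/def2-SVP, 3.9 kcal/mol at PBE0-D3(BJ)/def2-SVP, 6.2 kcal/mol at PBE0-D3(BJ)/def2-TZVP, 7.8 kcal/mol at ωB97X-D/def2-SVP and 8.5 kcal/mol at ωB97M-V/def2-TZVP. Each of these can also be stated as a shift against the level of the geometry. For one functional in the small basis, set against B3LYP-D3(BJ)/def2-SVP, PBE0-D3(BJ)/def2-SVP//B3LYP-D3(BJ)/def2-SVP lowers the barrier, counted from the separated molecules, by 1.1 kcal/mol, both in electronic energy in the gas phase. With that functional in the triple-zeta basis, set against B3LYP-D3(BJ)/def2-SVP, PBE0-D3(BJ)/def2-TZVP//B3LYP-D3(BJ)/def2-SVP raises the barrier, counted from the separated molecules, by 1.2 kcal/mol, both in electronic energy in the gas phase. Finally, set against B3LYP-D3(BJ)/def2-SVP, ωB97X-D/def2-SVP//B3LYP-D3(BJ)/def2-SVP raises the barrier, counted from the separated molecules, by 2.8 kcal/mol, both in electronic energy in the gas phase.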